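The reaction as drawn is `C=C(CC[OH:2])C(=O)O.CN(C)c1cc[n+:3]([C:8](C)=O)cc1.CC(C)C(=O)[O-:6]>>C=C(CC[O:2][C:8](C)=O)C(=O)O.CC(C)C(=O)[OH:6].CN(C)c1cc[n:3]cc1`. On the substrate, O2 is the hydroxyl oxygen of a two-carbon chain, and H2 is its hydrogen. That chain is attached to the alkene carbon that also bears the carboxylic acid group. C8 is the carbonyl carbon of the acetyl group: it carries a methyl group and is bonded to N3, the ring nitrogen of the acetyl dimethylaminopyridinium. N3 bears the formal positive charge, and the dimethylamino group stands para to it on the ring. O6 is an oxygen of the carboxylate group of the isobutyrate and bears the formal negative charge.

The step is an acyl transfer from an acyl pyridinium ion to an alcohol, with a carboxylate taking the proton. O2-C8 and H2-O6 form, while C8-N3 and O2-H2 break.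

The forecaster had the structures, the bonds that change, the method and the questions, but no number. The forecaster judged the acetyl pyridinium to be a very strong acylating agent with a good leaving group. The forecaster pictured a tight ion pair in the gas phase, with the carboxylate bound to the positive ring. It reasoned that the main cost would be electrostatic stabilization, since the carboxylate would have to orient toward the hydroxyl proton while the alcohol approached C8. It argued that charge would be neutralized as the proton moved, and that this should strongly assist the process. The forecaster reasoned that the alcohol would need alkoxide character to attack, so the proton should be mostly transferred to O6 in the transition state. The forecaster expected O2-C8 to be long but clearly engaged. It judged that a reactive electrophile and an excellent leaving group should give a somewhat early tetrahedral-like structure.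

In the reactant, the computation returns C8-N3 measuring 1.47 Å at the reactant end of the path and an O2-H2 distance of 0.99 Å at the start of the path. The optimised transition state has lengths of 1.95 Å for O2-C8 and 1.27 Å for H2-O6 and 1.54 Å for C8-N3 and 1.15 Å for O2-H2. For the new carbon-oxygen contact, the guess of 1.75 Å for O2-C8 was 0.20 Å too short. The forecast of 1.12 Å for H2-O6 ended up 0.15 Å too short.

GFN2-xTB gave the bond orders, of Wiberg's kind. The forming bonds carry an O2-C8 bond order of 0.30 at the saddle point and an H2-O6 bond order of 0.36. The breaking bonds show a C8-N3 bond order of 0.81 and an O2-H2 bond order of 0.46. The product side has O2-C8 at 1.36 Å at the end of the path and an H2-O6 distance of 0.98 Å at the path's end.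

How high is the saddle point? The source of the structures and energies is OrbMol v2, which is a neural network potential. The potential approximates ωB97M-V/def2-TZVPD. A small network trained on like steps at the potential's target DFT level corrected each electronic energy. Gas-phase electronic energy is meant, counted from the minimum at the start of the path; at the reactant end the molecules form a single complex. The calculation finds a barrier of 5.5 kcal/mol. The blind guess of 12.0 kcal/mol for the barrier was 6.5 kcal/mol too high. The step closes with a -21.0 kcal/mol reaction energy from one end of the path to the other, the products lying together as one complex. The start is one located arrangement of the partners, in one conformer, which need not be the lowest. Zero-point energy is missing from the electronic energies, and a hydrogen moves in this step. A hydrogen bond that is not drawn joins a hydroxyl hydrogen that stays on its atom to a nitrogen at the end. The path ends with the pyridine off the carbon, and a shallow adduct in between cannot be ruled out at the reference level.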